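Two bonds have to change in `O=[N+]([O-])c1ccc(/[CH:8]=[CH:5]\[CH2:2][O:3][CH:1]=[CH2:6])cc1>>O=[N+]([O-])c1ccc([C@@H:8]([CH2:6][CH:1]=[O:3])[CH:5]=[CH2:2])cc1`: C6-C8 forms and O3-C2 breaks. Follow the chain on the left side, C6, C1, O3, C2, C5, C8, and you can read off further changes: C1-O3 rises to a double bond, C2-C5 rises to a double bond, C6-C1 drops to a single bond and C5-C8 drops to a single bond. On the right side, O3 stands on C1 alone as an aldehyde oxygen, and C8 carries the nitrophenyl ring, the methylene C6 and the vinyl group of C5 and C2. As drawn, from left to right, this step is a Claisen-type [3,3]-sigmatropic rearrangement of an allyl vinyl or allyl aryl ether, sulfide or amine. At the saddle point the reacting atoms form a ring of six atoms, a chair.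

So what is the barrier of this step? How high is that saddle point, and how many correct numbers can you quote for one and the same height? Take them kind by kind, and fix the convention at the start: the level is ωB97M-V/def2-TZVP//B3LYP-D3(BJ)/def2-SVP in the gas phase, the energies are given in electronic energy and a barrier is counted from the reactant at its lowest located minimum, unless something else is named.

What about the bare electronic energy? The saddle point stands at a barrier of 36.4 kcal/mol in electronic energy above the reactant at its lowest located minimum at ωB97M-V/def2-TZVP//B3LYP-D3(BJ)/def2-SVP in the gas phase. Now bring in zero-point energy, and the step has a barrier of 34.5 kcal/mol in electronic energy with zero-point energy above the reactant at its lowest located minimum at ωB97M-V/def2-TZVP//B3LYP-D3(BJ)/def2-SVP in the gas phase. What does that correction come to on its own? Going from electronic energy to electronic energy with zero-point energy at B3LYP-D3(BJ)/def2-SVP in the gas phase lowers the barrier, counted from the reactant at its lowest located minimum, by 1.9 kcal/mol.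

And enthalpy? Here you quote a barrier of 34.3 kcal/mol in enthalpy above the reactant at its lowest located minimum at ωB97M-V/def2-TZVP//B3LYP-D3(BJ)/def2-SVP in the gas phase. Taken on its own, going from electronic energy to enthalpy at B3LYP-D3(BJ)/def2-SVP in the gas phase lowers the barrier, counted from the reactant at its lowest located minimum, by 2.1 kcal/mol.

Free energy comes next, in its harmonic form, where the step has a barrier of 35.4 kcal/mol in free energy (harmonic, 1 atm) above the reactant at its lowest located minimum at ωB97M-V/def2-TZVP//B3LYP-D3(BJ)/def2-SVP in the gas phase. What happens to the soft vibrations? The treatment of low modes after Grimme gives each vibration an entropy between that of a harmonic oscillator and that of a free rotor, the softer the vibration the closer to the rotor, while zero-point energy and enthalpy stay harmonic. With that treatment you quote a barrier of 35.1 kcal/mol in free energy (low modes after Grimme, 1 atm) above the reactant at its lowest located minimum at ωB97M-V/def2-TZVP//B3LYP-D3(BJ)/def2-SVP in the gas phase. Seen as a shift, going from electronic energy to free energy (low modes after Grimme, 1 atm) at B3LYP-D3(BJ)/def2-SVP in the gas phase lowers the barrier, counted from the reactant at its lowest located minimum, by 1.3 kcal/mol.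

The standard state is the remaining choice. Change it, and the harmonic treatment gives a barrier of 35.4 kcal/mol in free energy (harmonic, 1 M) above the reactant at its lowest located minimum at ωB97M-V/def2-TZVP//B3LYP-D3(BJ)/def2-SVP in the gas phase. The Grimme treatment gives a barrier of 35.1 kcal/mol in free energy (low modes after Grimme, 1 M) above the reactant at its lowest located minimum at ωB97M-V/def2-TZVP//B3LYP-D3(BJ)/def2-SVP in the gas phase.

Where does the step lead? The step has a reaction energy that comes to -15.9 kcal/mol in electronic energy between the minima at the two ends of the path at ωB97M-V/def2-TZVP//B3LYP-D3(BJ)/def2-SVP in the gas phase. The path also shows a reaction energy that comes to -14.3 kcal/mol in electronic energy between the minima at the two ends of the path at B3LYP-D3(BJ)/def2-SVP in the gas phase.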